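The forecaster judged the left-hand molecule of `C=C/[CH:1]=[N+:9](/C)[CH2-:8].C/[CH:7]=[CH:4]/CC#N>>C=C[C@H:1]1[N:9](C)[CH2:8][C@@H:4](CC#N)[C@@H:7]1C` to be an electron-rich partner high in energy, and it reasoned that the two ends of that molecule were unequal.

As drawn, from left to right, this step is a 1,3-dipolar cycloaddition of an azomethine ylide to an alkene.

Partner A is `C=C/[CH:1]=[N+:9](\[CH2-:8])C`, which bears C1, C8 and N9, and partner B is `C/[CH:7]=[CH:4]/CC#N`, which bears C4 and C7. As drawn, C1 carries a vinyl group and is doubly bonded to N9, which bears a methyl group and a formal positive charge. N9 is also joined to C8, a bare methylene end with a formal negative charge. In partner B, C7 carries a methyl group, C4 carries a cyanomethyl group, and the two are joined by the double bond. The bonds C1-C7 and C8-C4 form, and the product is a five-membered ring containing N9.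

The forecaster reasoned that a dipole this high in energy should add with ease. It expected the vinyl group on C1 to stabilise the ylide and so damp that ease. The forecaster judged the alkene a middling partner, since both of its substituents were saturated and a methylene insulated the cyano group from the double bond. It expected the barrier to reflect both influences, the reactive dipole and the middling alkene.

The two forming bonds were treated in the same spirit. The forecaster judged C8 the more exposed end of the dipole, with its charge more localised. It expected the vinyl group to delocalise the charge at C1. It reasoned that the bond from C8 to C4 should be the shorter one at the transition state, and that the bond from C1 to C7 should stay longer. It expected neither alkene carbon to be strongly polarised, which should keep the difference between the two lengths moderate. The forecaster concluded that the transition state would be early, reached while both forming bonds were still long. It expected little pyramidalisation at the ends of the ylide by that point.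

The computed path comes next. The path has a single stage.

Now the contact between C1 and C7. The optimised structure has a C1-C7 distance of 2.48 Å at the transition state. The forecast of 2.36 Å for C1-C7 was 0.12 Å too short, which counts as a hit. The path closes with a C1-C7 distance of 1.55 Å at the product end of the path.

Across the other pair of atoms, the saddle point shows a C8-C4 distance of 2.34 Å at the transition state. The forecast of 2.22 Å for C8-C4 was 0.12 Å too short, which counts as a hit. The matching figure for this bond is a C8-C4 distance of 1.54 Å at the product end of the path. Set side by side, C8-C4 at the transition state, 2.34 Å, is shorter than C1-C7, 2.48 Å.

Bond orders supply a second measure of the same geometry: the charges are IAO charges and the bond orders are of Wiberg's kind, in the IAO basis, at B3LYP-D3(BJ)/def2-SVP. The new contacts carry a bond order of 0.25 for C1-C7 at the transition state and a bond order of 0.31 for C8-C4. Within the two partners the calculation has a bond order of 1.26 for C1-N9, a bond order of 1.58 for C7-C4 and a bond order of 1.31 for N9-C8. C1-C7 has covered 26% of the way to its product bond order, and C8-C4 has covered 31% of the way to its product bond order. On average the two forming bonds stand at 28% of their change in bond order, with a synchronicity of 0.91 at the transition state. That brings the text to the position of the saddle point along the path. The blind forecast that the transition state would be early holds: the saddle point is early.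

The frontier orbitals are the next question. Partner A has the HOMO of partner A at -4.2 eV at B3LYP-D3(BJ)/def2-SVP and the LUMO of partner A at -0.9 eV at B3LYP-D3(BJ)/def2-SVP. Partner B has the HOMO of partner B at -7.4 eV at B3LYP-D3(BJ)/def2-SVP and the LUMO of partner B at -0.2 eV at B3LYP-D3(BJ)/def2-SVP. The gap from the HOMO of partner A to the LUMO of partner B at B3LYP-D3(BJ)/def2-SVP, 4.0 eV, is smaller than the gap from the HOMO of partner B to the LUMO of partner A at B3LYP-D3(BJ)/def2-SVP, 6.5 eV.

Charge is a separate matter. Partner A has given up 0.13 e of charge at the transition state, and partner B has taken up 0.13 e of charge at the transition state. Atom by atom, the three-atom unit of partner A shows C1 with a charge of -0.18 e at the reactant end of the path and C1 with a charge of -0.11 e at the transition state. Its methylene end has C8 with a charge of -0.37 e at the reactant end of the path and C8 with a charge of -0.27 e at the transition state. Partner B has C7 with a charge of -0.12 e at the reactant end of the path and C7 with a charge of -0.15 e at the transition state. Across its double bond stand C4 with a charge of -0.14 e at the reactant end of the path and C4 with a charge of -0.16 e at the transition state.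

The energies remain. Unless something else is named, barriers are counted from the complex of the two partners and given in electronic energy, in the gas phase, at ωB97M-V/def2-TZVP//B3LYP-D3(BJ)/def2-SVP. A side question concerns the surrounding medium, and here the starting point differs. Going from the gas phase to a conductor-like polarizable continuum model of acetonitrile at B3LYP-D3(BJ)/def2-SVP, in electronic energy, moves the barrier, counted from the separated molecules, by 0.9 kcal/mol: the two values count as about the same. Going from the gas phase to the SMD (solvation model based on density) continuum model of acetonitrile at B3LYP-D3(BJ)/def2-SVP, in electronic energy, raises the barrier, counted from the separated molecules, by 1.5 kcal/mol. Going from the gas phase to a conductor-like polarizable continuum model of toluene at B3LYP-D3(BJ)/def2-SVP, in electronic energy, moves the barrier, counted from the separated molecules, by 0.5 kcal/mol: the two values count as about the same. Going from the gas phase to the SMD (solvation model based on density) continuum model of toluene at B3LYP-D3(BJ)/def2-SVP, in electronic energy, raises the barrier, counted from the separated molecules, by 1.5 kcal/mol.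

Across the whole step the calculation arrives at a reaction energy that comes to -64.7 kcal/mol in electronic energy between the minima at the two ends of the path at ωB97M-V/def2-TZVP//B3LYP-D3(BJ)/def2-SVP in the gas phase.

Level after level on the same structures (the saddle point and the minima on both sides, from B3LYP-D3(BJ)/def2-SVP), the barrier in electronic energy above the complex of the two partners in the gas phase reads 7.3 kcal/mol at B3LYP-D3(BJ)/def2-SVP, 11.0 kcal/mol at B3LYP/6-31G(d), 8.4 kcal/mol at M06-2X/6-311+G(d,p), 7.8 kcal/mol at PBE0-D3(BJ)/def2-TZVP and 8.8 kcal/mol at ωB97M-V/def2-TZVP. The blind forecast of 13.5 kcal/mol for the barrier in electronic energy above the complex of the two partners at ωB97M-V/def2-TZVP//B3LYP-D3(BJ)/def2-SVP in the gas phase was 4.7 kcal/mol too high.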